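`C[Si](C)(C)O/[CH:8]=[CH:1]/[CH:5]=[CH2:4].FC(F)[CH:9]=[O:2]`

A trimethylsilyloxy group sits on C8, one end of the diene chain C8, C1, C5, C4, and C4 is a bare methylene end. The aldehyde carbon C9 carries a difluoromethyl group and a double bond to O2. The reaction as drawn is `C[Si](C)(C)O/[CH:8]=[CH:1]/[CH:5]=[CH2:4].FC(F)[CH:9]=[O:2]>>C[Si](C)(C)O[C@@H:8]1[CH:1]=[CH:5][CH2:4][O:2][C@H:9]1C(F)F`. As drawn, from left to right, this step is a hetero-Diels-Alder reaction of a diene with a heterodienophile.

Which bonds change? C8-C9 forms and C4-O2 forms, closing a six-membered ring that holds O2. C1-C5 rises to a double bond. C8-C1 drops to a single bond, C5-C4 drops to a single bond, and C9-O2 drops to a single bond.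

What should such a pair do? From the structures one would expect the silyloxy group to raise the diene's filled orbital. The difluoromethyl group should make the carbonyl a better acceptor than an ordinary aliphatic aldehyde. The forecaster reasoned that this matched pair would bring the barrier below that of a plain diene with a plain aldehyde. For the reaction energy the forecaster expected a clear release of energy because two pi bonds would give way to two sigma bonds. It thought the strong carbonyl pi bond would make the release smaller than in an all-carbon cycloaddition.

How high is the saddle point? What follows is electronic energy at ωB97M-V/def2-TZVP on geometries from B3LYP-D3(BJ)/def2-SVP in the gas phase, with each barrier counted from the separated molecules, wherever nothing else is named. Here the calculation gives a barrier of 23.7 kcal/mol above the separated molecules, in electronic energy at ωB97M-V/def2-TZVP//B3LYP-D3(BJ)/def2-SVP in the gas phase. The blind forecast of 15.0 kcal/mol for the barrier in electronic energy above the separated molecules at ωB97M-V/def2-TZVP//B3LYP-D3(BJ)/def2-SVP in the gas phase lies 8.7 kcal/mol under the calculated value.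

From where is that climb counted? The separated molecules are one zero, and the complex of the two partners is another. Starting from the complex, the calculation has a barrier of 24.1 kcal/mol above the complex of the two partners, in electronic energy at ωB97M-V/def2-TZVP//B3LYP-D3(BJ)/def2-SVP in the gas phase.

The gap between the two zeros can also be read on the method that produced the geometries. Counted from the complex of the two partners the barrier in electronic energy at B3LYP-D3(BJ)/def2-SVP in the gas phase is 4.3 kcal/mol higher than counted from the separated molecules. The depth of the complex is no sharp number here: in a double-zeta basis close partners borrow each other's basis functions, and that lowers both the complex and the transition state by a few kcal/mol against the separated molecules.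

What do other methods make of the same structures? Keeping the structures of the saddle point and of the minima on both sides as B3LYP-D3(BJ)/def2-SVP gave them, the barrier in electronic energy above the separated molecules in the gas phase is 15.4 kcal/mol at B3LYP-D3(BJ)/def2-SVP, 23.8 kcal/mol at B3LYP/6-31G(d), 22.9 kcal/mol at M06-2X/def2-TZVP, 23.7 kcal/mol at ωB97X-D/6-311+G(d,p) and 23.7 kcal/mol at ωB97M-V/def2-TZVP. Taken singly, in electronic energy in the gas phase, the change from B3LYP-D3(BJ)/def2-SVP to B3LYP/6-31G(d)//B3LYP-D3(BJ)/def2-SVP raises the barrier, counted from the separated molecules, by 8.4 kcal/mol. Next, in electronic energy in the gas phase, the change from B3LYP-D3(BJ)/def2-SVP to M06-2X/def2-TZVP//B3LYP-D3(BJ)/def2-SVP raises the barrier, counted from the separated molecules, by 7.5 kcal/mol. Then, in electronic energy in the gas phase, the change from B3LYP-D3(BJ)/def2-SVP to ωB97X-D/6-311+G(d,p)//B3LYP-D3(BJ)/def2-SVP raises the barrier, counted from the separated molecules, by 8.3 kcal/mol.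

Where does the step lead? The step has a reaction energy of -30.2 kcal/mol between the separate, relaxed molecules of the two sides, in electronic energy at ωB97M-V/def2-TZVP//B3LYP-D3(BJ)/def2-SVP in the gas phase. The blind forecast of -21.0 kcal/mol for the reaction energy in electronic energy between the separate, relaxed molecules of the two sides at ωB97M-V/def2-TZVP//B3LYP-D3(BJ)/def2-SVP in the gas phase lies 9.2 kcal/mol over the calculated value. The path shows a reaction energy of -27.9 kcal/mol between the minima at the two ends of the path, in electronic energy at ωB97M-V/def2-TZVP//B3LYP-D3(BJ)/def2-SVP in the gas phase. The calculation also has a reaction energy of -24.2 kcal/mol between the minima at the two ends of the path, in electronic energy at B3LYP-D3(BJ)/def2-SVP in the gas phase.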